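Start with the ring of atoms in which the bonds change, and to find it you need the reaction as drawn: `C=C[C:4](C(=O)OC)=[N+:3]=[N-:6].N#C[C:7](C#N)=[CH2:1]>>C=C[C@@:4]1(C(=O)OC)[N:3]=[N:6][C:7](C#N)(C#N)[CH2:1]1`. Which atoms are they? On the left stands a diazo compound with the chain C4, N3, N6: C4 carries a vinyl group and an ester group, N3 carries a formal plus charge and N6 a formal minus charge. Beside it stands an alkene, with two cyano groups on C7 and C1 as its methylene end. At the saddle point these reacting atoms form a ring of five, and the calculation has the ester's carbonyl group there s-trans to the reacting C4-N3 double bond.

Which end meets which? You can read it off the product: C4 is joined to C1, and N6 is joined to C7. So the two cyano groups stand on the ring carbon next to N6, the vinyl and ester groups stand on the ring carbon next to N3, and the methylene carbon C1 links those two ring carbons.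

How many bonds form? Two: C4-C1 and N6-C7, in the same step. And the old bonds? C4-N3 drops to a single bond, and C1-C7 drops to a single bond. N3-N6 is drawn as a double bond on both sides of the arrow, and the product shows no formal charge on N3 or N6. What do you have at the carbons? C4 has four single bonds as drawn, to N3, C1, the vinyl group and the ester group, and C7 has four as well, to N6, C1 and the two cyano groups. Count round the product's ring and you get five atoms. The bonds of the vinyl, ester and cyano groups stand outside the list of bonds that change.

No structure was relaxed in a solvent: each number there rests on single points at the gas-phase geometries and is set against the gas phase; energies are electronic, at B3LYP-D3(BJ)/def2-SVP, the barrier counted from the complex of the two partners; 0.5 kcal/mol or less counts as about the same. For this step the calculation finds a barrier of 16.3 kcal/mol in the gas phase. In acetonitrile the conductor-like model lowers the barrier by 1.8 kcal/mol and SMD lowers it by 1.6 kcal/mol. In toluene the conductor-like model lowers the barrier by 0.9 kcal/mol and SMD lowers it by 0.6 kcal/mol. Of the two solvents in the conductor-like model, acetonitrile gives the lower barrier, by 0.9 kcal/mol. By charge is meant the IAO charge. The labelled atoms are C4, N3 and N6 of the diazo unit and C7 and C1 of the alkene, and at them C4-C1 and N6-C7 form and C4-N3 and C1-C7 each drop to a single bond. At the transition state the labelled atoms bear 0.14 e less charge, signs aside, than at the reactant end of the path. In every 100 steps computed alike whose labelled atoms bear over 0.10 e less charge, signs aside, at the transition state, acetonitrile in the conductor-like model lowers the barrier in 31, raises it in 33 and leaves it about the same in 36: this step belongs to the 31 with the lower barrier; in SMD acetonitrile lowers this step's barrier.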